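Look at the groups at the reacting atoms in `COC(=O)C[C:5]1=[CH:6][CH:2]=[CH:1][C:9](C)(C)[S:3]1>>COC(=O)C[C:5](/[CH:6]=[CH:2]\[CH:1]=[C:9](C)C)=[S:3]`. C9 carries two methyl groups, C5 carries a methylene group that leads on to a methyl ester, and C1, C2 and C6 each carry one hydrogen. As drawn, from left to right, this step is a six-electron ring opening of a 2H-thiopyran, in which the bond from sulfur to the saturated ring carbon breaks, to an open-chain thiocarbonyl compound with a cis middle double bond. What is the reactant, then? It is a six-membered ring made of S3, C5, C6, C2, C1 and C9, with sulfur as its one heteroatom and with double bonds at C6-C5 and C1-C2. Which bonds change on the way to the open chain? S3-C9 breaks. C6-C5 drops to a single bond, and C1-C2 drops to a single bond. What is new in the product? S3-C5 rises to a double bond, C2-C6 rises to a double bond, and C9-C1 rises to a double bond. And what does each end of the chain bear now? Sulfur is bonded to C5 alone, as the thiocarbonyl sulfur, and C9 is a double-bonded carbon with its two methyl groups. Geometries from B3LYP-D3(BJ)/def2-SVP; on them electronic energies in the gas phase, barriers from the reactant at its lowest located minimum. +8.0 kcal/mol: by so much this step's barrier moves from B3LYP-D3(BJ)/def2-SVP, 24.8 kcal/mol, to ωB97M-V/def2-TZVP, 32.8 kcal/mol. The median move among 290 steps of its class computed alike is +8.0 kcal/mol; eight of ten are found in the span from +7.2 kcal/mol to +8.5 kcal/mol: this step lies inside that span. Take what B3LYP-D3(BJ)/def2-SVP gives for the barrier of a next step computed alike, add the class's median, and the result estimates the ωB97M-V/def2-TZVP barrier within an allowance of 0.8 kcal/mol: the sum lay that near in eight of ten or more of the steps counted. If nothing is added, this step's barrier at B3LYP-D3(BJ)/def2-SVP is 8.0 kcal/mol off the one at ωB97M-V/def2-TZVP; adding the median gives 32.8 kcal/mol and leaves 0.0 kcal/mol: within the allowance. This step belongs to the 290 steps counted.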